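The tetrazine `C[c:7]1[n:1][n:2][cH:6][n:10][n:8]1` has a six-membered ring of four nitrogens and two carbons. C7 carries the methyl group, and C6 carries a hydrogen. Each of these carbons has two nitrogen neighbours: N1 and N8 flank C7, and N2 and N10 flank C6. The two carbons are separated by two nitrogens on either path round the ring, with N1 bonded to N2 on one path and N8 bonded to N10 on the other. In the alkene `COC(=O)[CH:5]=[CH2:11]`, C5 carries the ester group and a hydrogen, and C11 is a methylene end.

The reaction as drawn joins these two molecules: `C[c:7]1[n:1][n:2][cH:6][n:10][n:8]1.COC(=O)[CH:5]=[CH2:11]>>COC(=O)[C@@H:5]1[C@H:6]2[N:2]=[N:1][C@:7](C)([N:8]=[N:10]2)[CH2:11]1`. Reading its two sides against each other, the methylene end C11 becomes attached to the methyl-bearing C7, and the ester-bearing C5 becomes attached to C6. The new bonds are therefore C7-C11 and C6-C5, and no bond breaks outright. The product `COC(=O)[C@H:5]1[CH2:11][C@:7]2(C)[N:1]=[N:2][C@H:6]1[N:10]=[N:8]2` is a bicycle with C6 and C7 as its bridgeheads. Three bridges of two atoms each link them: N1 and N2, N8 and N10, and C5 and C11. Any two of these bridges, with the bridgeheads, make a six-membered ring. C7 now bears four neighbours, namely the methyl carbon, C11, N1 and N8. C6 bears the hydrogen, C5, N2 and N10. The ester group stays on C5, outside the new rings, and the product as drawn has three stereocentres, C5, C6 and C7.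

How high is the barrier to this step?

No structure was relaxed in a solvent: each number there rests on single points at the gas-phase geometries and is set against the gas phase; energies are electronic, at B3LYP-D3(BJ)/def2-SVP, the barrier counted from the complex of the two partners; 0.5 kcal/mol or less counts as about the same. The calculation gives the step a barrier of 18.4 kcal/mol in the gas phase. In the conductor-like model acetonitrile lowers the barrier by 2.2 kcal/mol and toluene lowers it by 1.1 kcal/mol. In SMD acetonitrile lowers the barrier by 1.0 kcal/mol and toluene raises it by 1.0 kcal/mol. Between the conductor-like model and SMD the barrier differs most for toluene: by 2.1 kcal/mol, SMD's being the higher. Charges are IAO charges. As drawn, the labelled atoms are the six ring atoms of the tetrazine, C7, N1, N2, C6, N10 and N8, and the two alkene carbons, C5 and C11: C7-C11 and C6-C5 form, C11-C5 drops to a single bond, C7-N1, C7-N8, N2-C6 and N10-C6 drop to single bonds, and N1-N2 and N8-N10 rise to double bonds. At the transition state the labelled atoms bear about as much charge, signs aside, as at the reactant end of the path. Of every 100 steps computed alike whose labelled atoms bear about as much charge, signs aside, at the transition state, acetonitrile in the conductor-like model lowers the barrier in 51, leaves it about the same in 33 and raises it in 16: this step is one of the 51 with the lower barrier; in SMD acetonitrile lowers this step's barrier.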